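A: What the forecaster could see was the drawn reaction, `NC(N)(C[CH2:6]O)[C:8](O)=[O:3]>>NC1(N)C[CH:6](O)[C:8]1(O)[OH:3]`, the list of bonds that change, the level and the medium. What it could not see was any number from the calculation.

B: Then let us read the drawing ourselves. What changes?

A: In the reactant `NC(N)(C[CH2:6]O)[C:8](=[O:3])O`, C6 is a chain carbon that carries a hydroxyl group and H6, and C8 is the carbon of the carboxylic acid group, double-bonded to O3. In the product `NC1(N)C[CH:6](O)[C:8]1(O)[OH:3]`, C6-C8 forms and closes a ring of four carbon atoms. O3-H6 forms, and C6-H6 breaks. C8-O3 drops to a single bond, so C8 carries two hydroxyl groups in the product.

B: And the reacting atoms themselves?

A: C6, H6, O3 and C8 make a ring of four atoms at the saddle point.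

B: How did the forecaster argue from that to a barrier?

A: The forecaster reasoned that a hydrogen handed over inside so small a ring could not move in a straight line. It thought that the small carbon ring being closed would cost energy as well. The forecaster argued that giving up the carbonyl double bond would place the product above the reactant. From these three points it expected a very high barrier.

B: And the look of the transition state?

A: The forecaster reasoned that a saddle point leading to a costly product should look like that product. It expected C6-C8 to be far along in closing, and it expected H6 to sit closer to O3 than to C6.

B: Now the geometry. Where are the three atoms pairs at the saddle point?

A: The calculation gives lengths of 1.94 Å for C6-C8 and 1.28 Å for O3-H6 and 1.53 Å for C6-H6 at the transition state.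

B: Lengths alone do not tell how much bonding there is. What do you use for that?

A: A word on the quantities: the bond orders are of Wiberg's kind, in the IAO basis and the charges are IAO charges, at B3LYP-D3(BJ)/def2-SVP on the data set's geometries. The calculation then gives C6-C8 with a bond order of 0.44 at the transition state and O3-H6 with a bond order of 0.31. The bond that breaks appears as C6-H6 with a bond order of 0.22.

B: As shares of each bond's change?

A: On how much each has changed: C6-C8 has made 47% of its change in bond order, and O3-H6 has made 36% of its change in bond order. For the bond to hydrogen on carbon, C6-H6 has made 76% of its change in bond order. As an overall figure, on average the three forming and breaking bonds stand at 53% of their change in bond order.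

B: Before you quote energies, say what they are.

A: The convention is this: unless something else is named, an energy here is an electronic energy at B3LYP-D3/TZVP in the gas phase, and a barrier is counted from the reactant as the data set optimised it on its own. The saddle point and the energies, at B3LYP-D3/TZVP, come from the RGD1 data set, which assigned the saddle point to this reaction with a trained classifier and reports no path followed from it at a DFT level; ours, on the data set's geometries, are the bond orders and charges, at B3LYP-D3(BJ)/def2-SVP.

B: How high is the saddle point, then?

A: The calculation gives a barrier of 91.1 kcal/mol in electronic energy at B3LYP-D3/TZVP in the gas phase (above the reactant as the data set optimised it on its own).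

B: And the two sides against each other?

A: The calculation gives a 25.0 kcal/mol reaction energy in electronic energy at B3LYP-D3/TZVP in the gas phase (between the molecules of the two sides, each as the data set optimised it on its own). For the way back it gives a reverse barrier in electronic energy at B3LYP-D3/TZVP in the gas phase (above the product as the data set optimised it on its own) that comes to 66.1 kcal/mol.

B: Take the verdicts one at a time. The carbon-carbon distance?

A: On C6-C8: the blind forecast of 2.00 Å for C6-C8 at the transition state came out 0.06 Å too long, which counts as a hit.

B: The oxygen-hydrogen distance?

A: On O3-H6: the forecast of 1.25 Å for O3-H6 came out 0.03 Å too short, which counts as a hit.

B: The position of the saddle point?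

A: On that point: the blind forecast that the transition state would be late does not hold: the saddle point is central.

B: And the height?

A: On the barrier: the blind forecast of 78.0 kcal/mol for the barrier in electronic energy at B3LYP-D3/TZVP in the gas phase (above the reactant as the data set optimised it on its own) came out 13.1 kcal/mol too low.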